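Study note, methyl radical onto the substrate: `c12c(CCC1)cc(NC(=O)Cc1c[c:3]([cH:8][c:6](OC)c1)OC)cc2.[CH3:5]>>[C:6]1(OC)[C@H:8]([C:3](=CC(=C1)CC(Nc1ccc2CCCc2c1)=O)OC)[CH3:5]`

On seeing these structures the forecaster thought of a carbon-centred radical attacking ring carbon C8. What happens here is an attack of a small carbon radical on a carbon of a six-membered aromatic ring.

Reading the drawing: C5 is the carbon of the methyl radical. C8 carries a ring hydrogen and stands between C3 and C6, each of which bears a methoxy group. The side chain with the amide and the fused ring sits on the ring carbon opposite C8. Across the arrow C8-C5 forms, while C6-C8 and C3-C8 each drop to a single bond.

The forecaster reasoned that the ring would become a cyclohexadienyl radical with C8 as its new saturated centre. It argued that the new carbon-carbon bond should largely repay the cost of losing the aromatic ring. The forecaster concluded that the step should be exothermic and that the transition state should be early. It judged the unsubstituted parent ring to be the right reference for the barrier. The forecaster expected some stabilization from the methoxy lone pairs on the spin-bearing carbons. It reasoned that C8 would be the most electron-rich ring carbon and that polar effects would give the mildly nucleophilic methyl radical no help. The forecaster expected a small penalty from the flanking groups. The side chain was thought to offer slight spin stabilization. The forecaster concluded that these effects would nearly cancel and leave the barrier close to that of the parent ring. Since the transition state should stay early, the forecaster inferred a long C8-C5 distance.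

Now the energies. The measure is gas-phase electronic energy, from the separated molecules. The source of the structures and energies is the neural network potential OrbMol v2.

The step as a whole comes with a -17.8 kcal/mol reaction energy between the separated, relaxed molecules of both sides. For the climb itself, the computation gives a 7.0 kcal/mol barrier. The blind guess of 9.0 kcal/mol for the barrier was 2.0 kcal/mol too high. The barrier is that of a single initial conformer.

Now the geometry, ring bonds around the attacked carbon included. The ring shows C6-C8 measuring 1.38 Å at the path's start and C3-C8 measuring 1.40 Å at the path's start. Next come C6-C8 measuring 1.41 Å in the transition state and C3-C8 measuring 1.42 Å at the saddle point. Then come C6-C8 measuring 1.50 Å at the product end and C3-C8 measuring 1.50 Å in the path's last minimum, along with C8-C5 of length 1.55 Å at the product end.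

The new bond itself shows C8-C5 at 2.16 Å at the transition state. The guess of 2.28 Å for C8-C5 ended up 0.12 Å too long. The potential imitates ωB97M-V with def2-TZVPD. To agree with DFT on similar steps, the energy of the separated reactants was raised by four tenths of a kcal/mol.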